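`[CH:5]#[N+:3][CH2-:1].C[C:4](C)=[CH:9]C=O`

Two methyl groups sit on C4 and a formyl group sits on C9, the two ends of the carbon-carbon double bond of the alkene, while the three-atom partner carries one hydrogen on C5 and two on C1: `[CH:5]#[N+:3][CH2-:1].C[C:4](C)=[CH:9]C=O>>C[C:4]1(C)[CH2:1][N:3]=[CH:5][C@H:9]1C=O`. The step drawn here, read from left to right, is a 1,3-dipolar cycloaddition of a nitrile ylide to an alkene. The ylide `[CH:5]#[N+:3][CH2-:1]` is a chain of three heavy atoms: the methine carbon C5, the nitrogen N3 and the methylene carbon C1. As drawn, C5 is triple-bonded to N3, N3 carries a formal positive charge and C1 carries a formal negative charge, which leaves the molecule neutral overall. N3 bears no substituent beyond these two carbons. The alkene `C[C:4](C)=[CH:9]C=O` has no hydrogen on C4 and one hydrogen on C9, and the carbon of the formyl group is bonded directly to C9. One single bond separates the carbon-oxygen double bond of that group from the double bond between C4 and C9. Two bonds form between the partners. The new bond C5-C9 joins the methine end of the ylide to the carbon that bears the formyl group, and the new bond C1-C4 joins the methylene end to the carbon that bears the two methyl groups. C9-C4 drops to a single bond. The methyl groups and the formyl group take part in no bond change. The product `C[C:4]1(C)[CH2:1][N:3]=[CH:5][C@H:9]1C=O` holds a new five-membered ring of C4, C1, N3, C5 and C9 and has no formal charges. In it, N3 is double-bonded to C5, C4 bears both methyl groups, and C9 bears hydrogen and the formyl group. C9 is the one stereocentre of the ring, and the drawing gives it one configuration. Both barriers count from the separated molecules, at B3LYP-D3(BJ)/def2-SVP in the gas phase, with geometries and harmonic frequencies of that level; in this class two molecules meet at the saddle point. Zero-point energy is what a molecule's vibrations keep at absolute zero; a barrier takes in its change from starting point to saddle point. 3.3 kcal/mol in electronic energy, 5.2 kcal/mol with zero-point energy: a correction of +1.9 kcal/mol. 104 reactions of the class are counted: their median correction is +1.4 kcal/mol, and four of five run from +1.0 kcal/mol to +1.6 kcal/mol. For a further reaction of the class: its electronic barrier plus 1.4 kcal/mol, margin 0.4 kcal/mol: enough in at least four of five counted reactions. This reaction's own sum, 4.7 kcal/mol, misses the computed 5.2 kcal/mol by 0.5 kcal/mol: outside the margin.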